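Let us begin with what we can read off the board. We have the diazo ester `COC(=O)[CH:3]=[N+:4]=[N-:7]` and the alkyne `COC[C:5]#[C:1]C`. In the diazo ester, C3 carries a hydrogen and the ester group and is joined to N4, and N7 stands at the terminus of the chain. In the alkyne, C1 bears a methyl group and C5 bears a methoxymethyl group. The two alkyne carbons carry different groups, and that gives us a fork.

Path 1 is drawn as `COC(=O)[CH:3]=[N+:4]=[N-:7].COC[C:5]#[C:1]C>>COC[C:5]1=[C:1](C)[C@@H:3](C(=O)OC)[N:4]=[N:7]1`: C3-C1 forms and N7-C5 forms. Path 2 is drawn as `COC(=O)[CH:3]=[N+:4]=[N-:7].COC[C:5]#[C:1]C>>COC[C:5]1=[C:1](C)[N:7]=[N:4][C@@H:3]1C(=O)OC`: C3-C5 forms and N7-C1 forms. Each product is a ring of five atoms holding C3, N4, N7, C5 and C1. In each, C3 keeps its hydrogen and its ester group, C3-N4 drops to a single bond, and the triple bond between C1 and C5 is drawn as a double bond. The two rings differ in which alkyne carbon is joined to C3, and with it in which group stands next to the ester-bearing carbon.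

What would we make of this with structures alone? The forecaster reasoned that C3 would be the nucleophilic end of the dipole and that N7 would be the less nucleophilic end. It reasoned that the ether oxygen would polarise the triple bond and that C1 would end up as the more electrophilic carbon. The forecaster argued that C3 would seek C1 for that reason and that N7 would close onto C5. It thought that the ester on C3 would meet only a methyl group at C1 on path 1 and would have to approach the carbon with the larger group on path 2. The forecaster judged that both lines of thought would point the same way, and it expected that path 1 would have the lower barrier.

The level is ωB97M-V/def2-TZVP//B3LYP-D3(BJ)/def2-SVP in the gas phase, the energies are given in electronic energy and a barrier is counted from the separated molecules, unless something else is named. The blind forecast that path 1 would have the lower barrier does not hold: the barrier in electronic energy above the separated molecules at ωB97M-V/def2-TZVP//B3LYP-D3(BJ)/def2-SVP in the gas phase on path 1, 19.6 kcal/mol, and that on path 2, 19.8 kcal/mol, are about the same.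

Now we walk up to each saddle point. In both optimised transition states the reacting atoms form a ring of five atoms, and the ester carbonyl on C3 is s-trans. Bond orders are Wiberg bond orders in the IAO basis, at B3LYP-D3(BJ)/def2-SVP.

Take path 1. C3-C1 has made 30% of its change in bond order at the transition state of path 1, and N7-C5 has made 27% of its change in bond order.

Now we move to the other branch of the fork. C3-C5 has made 29% of its change in bond order at the transition state of path 2, and N7-C1 has made 27% of its change in bond order. At the transition state of path 2, C3-C5 and N7-C1 are about equally far along.

How do the two saddle points sit on their paths? The transition state is early in both paths. Setting them side by side on the board, the two paths are about the same in the mean share of their change in bond order that the two forming bonds have made and the synchronicity, all at the transition state. What differs is the connectivity we drew at the start: C3 meets C1 on one branch and C5 on the other.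

Next we go to the finished rings. Path 1 comes to a reaction energy on path 1 of -49.2 kcal/mol in electronic energy between the separate, relaxed molecules of the two sides at ωB97M-V/def2-TZVP//B3LYP-D3(BJ)/def2-SVP in the gas phase. The ring of the other branch comes with a reaction energy on path 2 of -50.2 kcal/mol in electronic energy between the separate, relaxed molecules of the two sides at ωB97M-V/def2-TZVP//B3LYP-D3(BJ)/def2-SVP in the gas phase.

We also put a second pair of barriers on the board, and the barrier in electronic energy above the separated molecules at B3LYP-D3(BJ)/def2-SVP in the gas phase on path 1, 15.3 kcal/mol, and that on path 2, 15.5 kcal/mol, are about the same. Back at the pair we began with, the barrier in electronic energy above the separated molecules at ωB97M-V/def2-TZVP//B3LYP-D3(BJ)/def2-SVP in the gas phase of path 2 and that of path 1 lie 0.2 kcal/mol apart, which counts as about the same. Path 1 and path 2 lie too close to name a winner.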